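`CC[S@@:2](=O)C(F)F.Clc1ccc([C:6](=[O:9])[O:4][OH:5])cc1`

For the step drawn below, what barrier do two kinds of calculation give on one set of geometries, where does that result stand among steps of its class, and what is to be allowed for on a next step of that class? The reacting sulfur S2 of the sulfoxide `CC[S@@](=O)C(F)F` carries an ethyl group, a difluoromethyl group, whose carbon bears two fluorines, and one oxo oxygen. In the peracid `[O:9]=[C:6]([O:4][OH:5])c1ccc(Cl)cc1`, O5 carries H5 and is joined to O4; O4 sits on C6, which also carries the carbonyl oxygen O9 and a para-chlorophenyl ring. The reaction as drawn is `CC[S@@:2](=O)C(F)F.Clc1ccc([C:6](=[O:9])[O:4][OH:5])cc1>>CC[S@@:2](=O)(C(F)F)=[O:5].Clc1ccc([C:6]([OH:9])=[O:4])cc1`. As drawn, from left to right, this step is an oxidation of a sulfoxide to a sulfone by a peracid. The barrier is computed for the neutral sulfoxide and the neutral peracid in the gas phase, so it gives no rate, and this step alone does not show how a sulfoxide compares with its sulfide. Two bonds form and two break. S2-O5 forms, which joins the outer peroxy oxygen to the sulfur. O5-O4 breaks, and this cuts the peroxy link. O5-H5 breaks and H5-O9 forms, as H5 passes from O5 to the carbonyl oxygen of the same peracid. C6-O9 drops to a single bond and O4-C6 rises to a double bond. The products are the sulfone `CC[S:2](=O)(=[O:5])C(F)F`, whose S2 now bears O5 as a second oxo oxygen, and the carboxylic acid `[O:4]=[C:6]([OH:9])c1ccc(Cl)cc1`, whose C6 now bears O4 as its carbonyl oxygen and O9 with the former H5 as its hydroxyl group. Gas phase, electronic energies, barriers from the separated molecules; the geometries come from B3LYP-D3(BJ)/def2-SVP. At B3LYP/def2-SVP this step's barrier is 11.1 kcal/mol, at B3LYP-D3(BJ)/def2-SVP 7.1 kcal/mol: a move by -4.0 kcal/mol. That move has a median of -4.5 kcal/mol in its class (44 steps computed alike) and runs from -5.2 kcal/mol to -3.3 kcal/mol in eight of ten: this step lies inside that span. What carries over to a next step computed alike is the barrier at B3LYP/def2-SVP plus the class's median, with an allowance of 1.2 kcal/mol, as an estimate of the barrier at B3LYP-D3(BJ)/def2-SVP: eight of ten or more of the counted steps lay inside. With nothing added this step's barriers at B3LYP/def2-SVP and at B3LYP-D3(BJ)/def2-SVP lie 4.0 kcal/mol apart; the sum with the median, 6.6 kcal/mol, is 0.5 kcal/mol off, within the allowance. This step belongs to the 44 steps counted.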